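`CC(C)(C)[C@@H:5]1[O:9][C:7](=O)[C:8]1(C)C`

Start with the bonds that have to be broken, C8-C7 and C5-O9, in this reaction: `CC(C)(C)[C@@H:5]1[O:9][C:7](=O)[C:8]1(C)C>>CC(C)(C)[CH:5]=[C:8](C)C.O=[C:7]=[O:9]`. As drawn, from left to right, this step is a loss of carbon dioxide from a beta-lactone ([2+2] cycloreversion to an alkene). What is the starting molecule? It is a four-membered ring of C5, O9, C7 and C8, a cyclic ester. C7 is the carbonyl carbon: it holds a doubly bonded oxygen outside the ring and a single bond to O9 inside it. What sits on the other two ring carbons? C5 carries a hydrogen and a tert-butyl group, and the drawing marks it as a stereocentre. C8 carries two methyl groups and no hydrogen. What do the two breaks leave? Two molecules, and no ring. C8-C5 rises to a double bond, and that is the alkene, with no stereocentre at C5. O9-C7 rises to a double bond, and with the oxygen already doubly bonded to C7 that is carbon dioxide. One level serves throughout, B3LYP-D3(BJ)/def2-SVP, and the energies are electronic; the zero of every barrier is the reactant at its lowest located minimum; the structures are the gas-phase ones throughout, and a solvent model is laid on them in single-point calculations. For this step a barrier of 36.1 kcal/mol in the gas phase stands beside one of 33.2 kcal/mol in a conductor-like polarizable continuum model of acetonitrile, and the shift is -2.9 kcal/mol. Looking at all 172 counted steps of this class, the shift of the barrier has -4.1 kcal/mol as its median and -6.8 kcal/mol to -0.6 kcal/mol as the span of eight in ten; this step belongs to those counted and lies within that span. Where a further step of this class comes in, to get the barrier in the conductor-like model of acetonitrile, take 4.1 kcal/mol off the one in the gas phase; the margin that goes with the estimate is 3.5 kcal/mol, the farthest that the span runs from its median; what the margin covers is the shift's spread among the counted steps, not a model's error; the margin of this class is larger than half of its median shift (3.5 kcal/mol against 4.1 kcal/mol): in eight of ten counted steps the barrier shifts the same way, by -6.8 kcal/mol at one end and -0.6 kcal/mol at the other. This step's barrier by the rule is 36.1 kcal/mol less 4.1 kcal/mol, which is 32.0 kcal/mol, and the calculation in the conductor-like model of acetonitrile has 33.2 kcal/mol; the gap, 1.2 kcal/mol, lies inside the margin; had nothing been taken off, 2.9 kcal/mol would lie between the two.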